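Start with what sits at the reacting atoms, reading straight from the drawings. The first molecule is `C[C:7](C)=[S+:6][O-:3]`. What does C7 carry? Two methyl groups, and a double bond to S6. S6 holds the positive formal charge and is bonded to O3, which holds the negative one and carries nothing else. The second molecule is `C[C:8]#[C:5]c1cccc(Cl)c1`. Its triple bond joins C8 to C5. C8 carries a methyl group, and C5 carries a phenyl ring with a chlorine at the meta position. Neither alkyne carbon has a hydrogen on it. Now put the two side by side: `C[C:7](C)=[S+:6][O-:3].C[C:8]#[C:5]c1cccc(Cl)c1>>C[C:7]1(C)[S:6][O:3][C:5](c2cccc(Cl)c2)=[C:8]1C`.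

As drawn, from left to right, this step is a 1,3-dipolar cycloaddition of a sulfine (a thiocarbonyl oxide) to an alkyne.

Which atoms join up? The labels tell you. C7-C8 forms, linking the carbon of the first molecule to the methyl-bearing alkyne carbon. O3-C5 forms, linking the oxygen to the alkyne carbon that bears the aryl ring. What becomes of the bonds already there? C8-C5 drops to a double bond, and C7-S6 drops to a single bond. And S6-O3? You see it drawn as a single bond on both sides, while the formal charges on S6 and O3 are absent from the drawing of the product. What do you end up with? The neutral molecule `C[C:7]1(C)[S:6][O:3][C:5](c2cccc(Cl)c2)=[C:8]1C`, with a new ring of five atoms as drawn, running through C7, S6, O3, C5 and C8. C7 now bears its two methyl groups, S6 and C8, and C5 bears the aryl ring, O3 and the double bond to C8, which keeps its methyl group.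

The geometries come from B3LYP-D3(BJ)/def2-SVP; the barriers, electronic energies in the gas phase, count from the separated molecules. From B3LYP/def2-SVP to B3LYP-D3(BJ)/def2-SVP this step's barrier goes from 26.8 kcal/mol to 16.4 kcal/mol: by -10.4 kcal/mol. Among the 511 steps of its class computed alike the median move is -8.9 kcal/mol; between -10.6 kcal/mol and -6.8 kcal/mol lie eight of ten: this step lies inside that span. For a next step of this class computed alike: add the class's median to the barrier at B3LYP/def2-SVP and allow for 2.1 kcal/mol: so near the sum came to the barrier at B3LYP-D3(BJ)/def2-SVP in eight of ten or more of these steps. For this step too the sum came within the allowance: 17.9 kcal/mol, 1.5 kcal/mol from its barrier at B3LYP-D3(BJ)/def2-SVP. A basis as small as def2-SVP describes oxidised sulfur poorly. B3LYP-D3(BJ)/def2-SVP puts this step's barrier too low: on the same geometries ωB97M-V/def2-TZVP gives 26.3 kcal/mol.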